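`C[N+:1](=[CH2:5])[N-:7]C(=O)c1ccccc1.FC[C:8]#[CH:6]`

C5 and N7 of `C[N+:1](=[CH2:5])[N-:7]C(=O)c1ccccc1` each have to make a new bond to one of the two alkyne carbons of `FC[C:8]#[CH:6]`, C6 and C8, while C5-N1 drops to a single bond. The triple bond between C6 and C8 ends as a double bond. These two carbons differ in what they carry: C6 bears one hydrogen and C8 bears the fluoromethyl group. Two pairings are open. One joins C5 to C8 and N7 to C6, as drawn in `C[N+:1](=[CH2:5])[N-:7]C(=O)c1ccccc1.FC[C:8]#[CH:6]>>C[N:1]1[CH2:5][C:8](CF)=[CH:6][N:7]1C(=O)c1ccccc1`; this is the substituted carbon at carbon path. The other joins C5 to C6 and N7 to C8, as drawn in `C[N+:1](=[CH2:5])[N-:7]C(=O)c1ccccc1.FC[C:8]#[CH:6]>>C[N:1]1[CH2:5][CH:6]=[C:8](CF)[N:7]1C(=O)c1ccccc1`; this is the substituted carbon at nitrogen path. The two products, `C[N:1]1[CH2:5][C:8](CF)=[CH:6][N:7]1C(=O)c1ccccc1` and `C[N:1]1[CH2:5][CH:6]=[C:8](CF)[N:7]1C(=O)c1ccccc1`, are isomers, and each holds a five-membered ring of two nitrogens and three carbons. N1 keeps its methyl group and N7 its benzoyl group in both. Each pairing places the fluoromethyl group on its own ring position: next to the methylene carbon C5 in one product, next to N7 in the other.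

Three matters stay open. How far have the new bonds come at each transition state? How high is each barrier? And in what else do the two transition states differ?

To follow the bonds along each path, note that the bond orders are of Wiberg's kind, in the IAO basis, at B3LYP-D3(BJ)/def2-SVP. For the pairing that gives C5-C8, C5-C8 stands at 31% of its change in bond order at the transition state of the substituted carbon at carbon path, and N7-C6 stands at 22% of its change in bond order. The pairing that gives C5-C6 has its own figures: C5-C6 stands at 34% of its change in bond order at the transition state of the substituted carbon at nitrogen path, and N7-C8 stands at 18% of its change in bond order.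

Now the energies. Here unless something else is named, an energy here is an electronic energy at ωB97M-V/def2-TZVP on geometries from B3LYP-D3(BJ)/def2-SVP in the gas phase and a barrier is counted from the separated molecules. Both paths begin from the same two molecules, and their barriers can stand side by side. Which pairing has the smaller barrier? In the calculation, going from the substituted carbon at nitrogen path to the substituted carbon at carbon path lowers the barrier in electronic energy above the separated molecules at ωB97M-V/def2-TZVP//B3LYP-D3(BJ)/def2-SVP in the gas phase by 4.0 kcal/mol, from 11.0 kcal/mol to 7.0 kcal/mol. On these barriers, the substituted carbon at carbon path is favoured over the substituted carbon at nitrogen path, of the paths computed.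

Does the gap come with the products? For the two ring compounds, the reaction energy in electronic energy between the separate, relaxed molecules of the two sides at ωB97M-V/def2-TZVP//B3LYP-D3(BJ)/def2-SVP in the gas phase on the substituted carbon at nitrogen path, -62.7 kcal/mol, and that on the substituted carbon at carbon path, -63.0 kcal/mol, are about the same.

Attention then turns to the transition states themselves. Where do they stand on their paths? The transition state is early in both paths. How far have the forming bonds come on average? The mean share of their change in bond order that the two forming bonds have made at the transition state of the substituted carbon at nitrogen path, 26%, and that at the transition state of the substituted carbon at carbon path, 26%, are about the same. How evenly do the two new bonds of a path grow? The synchronicity at the transition state of the substituted carbon at carbon path, 0.83, is larger than that at the transition state of the substituted carbon at nitrogen path, 0.70. Within the substituted carbon at nitrogen path, which new bond has come further? C5-C6 is further along than N7-C8 at the transition state of the substituted carbon at nitrogen path.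

Finally, the level of the geometries offers its own pair of barriers: the barrier in electronic energy above the separated molecules at B3LYP-D3(BJ)/def2-SVP in the gas phase on the substituted carbon at nitrogen path, 5.6 kcal/mol, is higher than that on the substituted carbon at carbon path, 2.9 kcal/mol.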